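`C=[C:1]=[O:2].C[C:4](Cl)=[C:5]=O`

Start with what sits on the reacting atoms. C4 carries a methyl group and a chlorine and is double-bonded to C5, which holds the carbonyl oxygen. In the other molecule, C1 carries a methylene end and is double-bonded to O2. Drawn out: `C=[C:1]=[O:2].C[C:4](Cl)=[C:5]=O>>C=[C:1]1[O:2][C:5](=O)[C@:4]1(C)Cl`. The step drawn here, read from left to right, is a [2+2] cycloaddition of two ketenes to a 4-alkylidene beta-lactone (the diketene type). C4-C1 forms and C5-O2 forms, while C4-C5 drops to a single bond and C1-O2 drops to a single bond. The product has a four-membered ring with an exocyclic methylene, and C4 keeps both its methyl group and its chlorine.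

The forecaster reasoned that the methyl group and chlorine would make C5 more electrophilic, mistakenly in the case of the methyl group, which is an electron donor. It thought that the same groups should stabilize negative charge developing on C4, again wrongly crediting the methyl group with what the chlorine does. Both effects should lower the barrier. The forecaster expected the two groups on the new quaternary centre to raise the transition state somewhat and to trim the energy released. The forecaster reasoned that trading two cumulene pi bonds for two sigma bonds should pay strongly. The cost of the four-membered lactone with its exocyclic double bond should offset part of that gain. The forecaster concluded that the reaction should still be clearly downhill.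

Energy convention for these notes: the level is ωB97M-V/def2-TZVP//B3LYP-D3(BJ)/def2-SVP in the gas phase and the energies are given in electronic energy, unless something else is named; a barrier is counted from the separated molecules. The bare starting point is a barrier of 19.3 kcal/mol in electronic energy above the separated molecules at ωB97M-V/def2-TZVP//B3LYP-D3(BJ)/def2-SVP in the gas phase. On the height of this climb: the blind forecast of 27.0 kcal/mol for the barrier in electronic energy above the separated molecules at ωB97M-V/def2-TZVP//B3LYP-D3(BJ)/def2-SVP in the gas phase came out 7.7 kcal/mol too high.

Now the kinds of energy, one at a time. Zero-point energy comes in with a barrier of 21.0 kcal/mol in electronic energy with zero-point energy above the separated molecules at ωB97M-V/def2-TZVP//B3LYP-D3(BJ)/def2-SVP in the gas phase. Enthalpy is next, with a barrier of 20.0 kcal/mol in enthalpy above the separated molecules at ωB97M-V/def2-TZVP//B3LYP-D3(BJ)/def2-SVP in the gas phase. Going from electronic energy to enthalpy at B3LYP-D3(BJ)/def2-SVP in the gas phase moves the barrier, counted from the separated molecules, by 0.7 kcal/mol, which counts as about the same.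

The free energy of activation is the difference in free energy between the transition state and the reactants, the quantity that enters the rate constant. The harmonic treatment yields a barrier of 32.9 kcal/mol in free energy (harmonic, 1 atm) above the separated molecules at ωB97M-V/def2-TZVP//B3LYP-D3(BJ)/def2-SVP in the gas phase. Going from electronic energy to free energy (harmonic, 1 atm) at B3LYP-D3(BJ)/def2-SVP in the gas phase raises the barrier, counted from the separated molecules, by 13.6 kcal/mol. Changing the treatment of the low modes yields a barrier of 33.1 kcal/mol in free energy (low modes after Grimme, 1 atm) above the separated molecules at ωB97M-V/def2-TZVP//B3LYP-D3(BJ)/def2-SVP in the gas phase. The standard state is the remaining choice, and harmonic modes yield a barrier of 31.0 kcal/mol in free energy (harmonic, 1 M) above the separated molecules at ωB97M-V/def2-TZVP//B3LYP-D3(BJ)/def2-SVP in the gas phase. With the low-mode treatment, the calculation has a barrier of 31.2 kcal/mol in free energy (low modes after Grimme, 1 M) above the separated molecules at ωB97M-V/def2-TZVP//B3LYP-D3(BJ)/def2-SVP in the gas phase.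

Last, where the step leads. The path has a reaction energy of -27.1 kcal/mol in electronic energy between the minima at the two ends of the path at B3LYP-D3(BJ)/def2-SVP in the gas phase. It also has a reaction energy of -29.3 kcal/mol in electronic energy between the minima at the two ends of the path at ωB97M-V/def2-TZVP//B3LYP-D3(BJ)/def2-SVP in the gas phase. The step comes with a reaction energy of -32.7 kcal/mol in electronic energy between the separate, relaxed molecules of the two sides at ωB97M-V/def2-TZVP//B3LYP-D3(BJ)/def2-SVP in the gas phase. The blind forecast of -18.0 kcal/mol for the reaction energy in electronic energy between the separate, relaxed molecules of the two sides at ωB97M-V/def2-TZVP//B3LYP-D3(BJ)/def2-SVP in the gas phase came out 14.7 kcal/mol too high.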